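The forecaster saw the structures of both partners, the bonds that change, the level and the medium, and none of the calculation's numbers. How high the barrier stands and how long any bond is at the transition state lay outside its view. The reaction as drawn is `c1cc(ccc1CON([C@H](C)[C@:9]([O-:2])([NH2+:5]CCC)OC)C(=O)c1ccc(OC)cc1)Cl.[nH:6]1cccc[c:10]1=[O:8]>>O(c1ccc(cc1)C(=O)N([C@H](C)[C@:9](OC)([OH:2])[NH:5]CCC)OCc1ccc(Cl)cc1)C.[c:10]1([OH:8])cccc[n:6]1`. What happens here is a proton relay via 2-pyridone that turns a zwitterionic tetrahedral adduct into the neutral one. In the substrate, C9 carries O2, a methoxy group, N5 and the amide-bearing carbon; O2 has a negative formal charge and N5, which bears H5, a positive one. In the pyridone, H6 sits on N6 and O8 is doubly bonded to C10. O2-H6 and H5-O8 form, while N5-H5 and N6-H6 break.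

The forecaster judged that an ammonium centre next to a bare alkoxide would be poorly stabilised in the gas phase. It reasoned that O2 would be far more basic than the pyridone nitrogen is acidic. The alkoxide should pull H6 first, and that should leave the O2-H6 bond almost formed at the saddle point, only slightly longer than a normal hydroxyl bond. The forecaster pictured a transient pyridonate-like ring whose O8 would then be basic enough to pull H5 off N5. The transfer of H5 was expected to define the saddle point. The forecaster argued that the ammonium would be a fairly good acid towards O8, and that H5 would be caught between N5 and O8, somewhat closer to N5. The forecaster reasoned that the heavy atoms needed little reorganisation and that the partners lay ready for the transfer. Those two points should keep the barrier down.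

Both geometries and energies were produced by a neural network potential, OrbMol v2. The scale is gas-phase electronic energy, from the minimum on the reactant side; at the reactant end the molecules lie together as a single complex. For this step the calculation arrives at a barrier that comes to 4.6 kcal/mol. The blind guess of 3.0 kcal/mol for the barrier turned out 1.6 kcal/mol too low. The step as drawn has a reaction energy that comes to -4.0 kcal/mol between the two end minima, the products lying together as one complex. A single conformer and arrangement of the partners was followed, and a lower one is not ruled out.

The geometry comes next, with the two bonds that break. The reactant side shows N5-H5 measuring 1.04 Å in the path's first minimum and an N6-H6 distance of 1.05 Å in the path's first minimum. N6-H6 at the saddle, 1.37 Å, is longer than N5-H5, 1.10 Å. The Wiberg bond orders are those of GFN2-xTB. For these same two bonds the computed saddle point has an N5-H5 bond order of 0.70 in the transition structure and an N6-H6 bond order of 0.33. The saddle point also has a C9-O2 bond order of 1.12 and an O8-C10 bond order of 1.37.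

The two new bonds remain. On the side of O2, the transition state carries an O2-H6 bond order of 0.53. The product has O2-H6 measuring 0.99 Å at the path's end, and the saddle point has O2-H6 measuring 1.13 Å in the transition state. The forecast of 1.05 Å for O2-H6 came out 0.08 Å too short. On the side of O8, the transition state carries an H5-O8 bond order of 0.18. The product has H5-O8 of length 0.99 Å at the path's product end, and the saddle point has an H5-O8 separation of 1.51 Å at the transition state. The forecast of 1.33 Å for H5-O8 proved 0.18 Å too short. The guess that the transfer of H5 would define the saddle point did not hold: H5 is still mostly on N5 there, and H6 is nearer mid-transfer. The potential stands in for ωB97M-V/def2-TZVPD. The energy of the saddle point was lowered by three tenths of a kcal/mol, a correction fitted to DFT on related steps. Zero-point energy is left out of the electronic energies, while a hydrogen moves in this step.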